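Start with `CC(C)(C)[C:2](/[CH:5]=[CH:8]\[CH:4]=[CH2:1])=[O:9]`. C2 is a carbonyl carbon: it holds O9 by a double bond and carries the tert-butyl group and the chain. C5 sits next to C2, then comes C8, then C4, and C1 is the methylene end of the chain. C5, C8 and C4 each bear one hydrogen, C1 bears two, and the tert-butyl group is the one substituent in the molecule. The chain holds two carbon-carbon double bonds, C8-C5 and C1-C4. With the carbonyl that makes three double bonds in a row, each joined to the next by a single bond, with O9 at one end and C1 at the other. The double bond between C5 and C8 is drawn cis: C2 and C4 stand on the same side of it.

Now the other side, `CC(C)(C)[C:2]1=[CH:5][CH:8]=[CH:4][CH2:1][O:9]1`. Here O9 is bonded to both C2 and C1, so the chain has closed. The product is a six-membered ring of five carbons and one oxygen. Counting hydrogens on each carbon gives the same numbers on both sides, so no hydrogen moves, and the tert-butyl group stays on C2.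

Bond by bond: C1-O9 forms, and it is the one new bond. Nothing breaks. C2-O9 drops to a single bond. C1-C4 drops to a single bond. C8-C5 drops to a single bond. C5-C2 rises to a double bond. C4-C8 rises to a double bond. The ring as drawn therefore holds two carbon-carbon double bonds, and C1 ends up as a methylene group between O9 and C4. One molecule goes in and one comes out, an isomer of the first.

How high is the barrier to this closure?

Energies are electronic, at B3LYP-D3(BJ)/def2-SVP; the barrier is counted from the minimum at the reactant end of the path; each number in a solvent rests on single points at the gas-phase geometries and is set against the gas phase; 0.5 kcal/mol or less counts as about the same. The calculation finds a barrier of 17.2 kcal/mol in the gas phase. With the conductor-like model, acetonitrile raises the barrier by 0.7 kcal/mol; toluene raises it by 0.3 kcal/mol: the second counts as about the same as in the gas phase. With SMD, acetonitrile leaves the barrier unchanged to the tenth of a kcal/mol; toluene lowers it by 0.2 kcal/mol: both count as about the same as in the gas phase. The two continuum models part most for acetonitrile: SMD gives a barrier 0.7 kcal/mol lower than the conductor-like model. Charges are IAO charges. The labelled atoms are C1, C2, C4, C5, C8 and O9 as drawn, and at them C1-O9 forms, C4-C8 rises to a double bond, C5-C2 rises to a double bond, and C1-C4, C8-C5 and C2-O9 each drop to a single bond. At the transition state the labelled atoms bear about as much charge, signs aside, as at the reactant end of the path: within 0.10 e. Of every 100 of the 8,461 steps computed alike whose labelled atoms bear about as much charge, signs aside, at the transition state, within 0.10 e, acetonitrile in the conductor-like model lowers the barrier in 54, leaves it about the same in 33 and raises it in 13: this step is one of the 13 with the higher barrier; in SMD acetonitrile leaves this step's barrier about the same.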